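Every bond in these molecules survives the step, and the starting form and the final form share one drawing, with the same rings and the same substituents in the same places. In each the step is a turn about the bond that joins two aromatic rings, by way of the flat form. What alters is the angle at a single ring-to-ring link, and this account follows that angle through each case. Behind energies and coordinates stands the neural network potential OrbMol v2. A drawing of this kind is read from the link outward: first the ring on each side, then the atoms flanking the link, then the group each of those atoms carries. Those atoms pair off across the link as the rings pass the top of the barrier, and each pairing sets an edge of one ring against an edge of the other.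

The first case is compound P, `[c:8]1(-[c:6]2[c:5](C#N)c([nH]c3[c:2]2[CH2:3]CC[C@@H]3C)=O)[cH:7]cc[n:4]1C`. Here C6 lies in a pyridone and C8 in a pyrrole. Of the four atoms beside the axis of compound P, C5 bears a cyano group, C2 belongs to a fused ring, C7 bears a hydrogen and N4 bears a methyl group. The fused ring is a carbocycle with a methyl group on its stereocentre, at the end remote from C2. At the top of the barrier C2 of compound P faces C7 and C5 faces N4. On the edge where C2 of compound P faces C7, the closest contact at the top of the barrier is H3···H7 at 1.82 Å. The twist about C6-C8 of compound P moves from about 60° through 6° at the top of the barrier to about 65°.

The second case is compound Q, `COc1ccc(-c2nc(N)[c:11](C#N)[c:14](-[c:9]3[c:10]([CH3:16])nn(-c4ccccc4)[c:15]3-n3cncc3)[cH:12]2)cc1`. Here C14 lies in a pyridine that also carries an amino group and a methoxyphenyl group, and C9 lies in a pyrazole with a phenyl group on nitrogen. Of the four atoms beside the axis of compound Q, C11 bears a cyano group, C12 bears a hydrogen, C10 bears a methyl group and C15 bears an aryl ring. The aryl ring in question is an imidazole, joined to C15 through nitrogen. In the flat form of compound Q C10 lines up with C12, and C15 with C11. At the top of the barrier, where C10 of compound Q meets C12, H16···H12 is down to 1.97 Å. The angle between the two ring planes of compound Q moves from about 55° through 7° at the top of the barrier to about 70°.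

The third case is compound R, `[n:24]1([c:17]([n:23]c2ccc(c(F)c21)F)-[c:20]1[cH:21]ncc2[c:22]1cccc2)[CH3:18]`. Here C17 lies in a benzimidazole whose benzene ring carries fluorine on adjacent carbons, and C20 lies in an isoquinoline. Around C17-C20 of compound R, C22 belongs to a fused ring, C21 bears a hydrogen, N24 bears a methyl group and N23 is bare. At the top of the barrier N24 of compound R faces C21 and N23 faces C22. Where N24 of compound R passes C21, H18···H21 closes to 2.00 Å at the top of the barrier. The angle between the two ring planes of compound R reads 0° at the top of the barrier, against about 55° in the starting form and about 55° in the final form.

The potential approximates ωB97M-V with def2-TZVPD. How, then, do the barriers of these molecules rank?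

The zero is the starting form, in gas-phase electronic energy. The calculation returns a saddle point 6.8 kcal/mol above the start for compound R and a climb of 12.0 kcal/mol to the saddle point for compound Q. The same treatment gives a barrier of 20.7 kcal/mol for compound P. A single starting conformer stands behind each barrier. The two ends of each step can be set side by side as well. The end minus the start of compound R is 0.1 kcal/mol, too little to call one the lower. The step of compound Q ends 1.2 kcal/mol above its start. The end of compound P lies at 0.9 kcal/mol against the start, which counts as level. Ranked by rising barrier: compound R, compound Q, compound P. Among the flanking atoms, compound R alone has a bare ring nitrogen, and compound P alone has a fused ring and a cyano group on one and the same ring. These molecules differ in more than the groups beside the axis. Those remote parts include the methoxyphenyl group of compound Q and the fluorine atoms of compound R, both far from the link in the drawing. Each molecule has a single located transition state here, and others may exist.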